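Which bonds have to be made and broken between the labelled atoms of `CC[N:3]=[N+:1]=[N-:5].COC(=O)[C:9]#[C:8]C(F)(F)F>>CC[n:3]1[n:1][n:5][c:9](C(=O)OC)[c:8]1C(F)(F)F`, and what sits on those atoms?

As drawn, from left to right, this step is a 1,3-dipolar cycloaddition of an azide to an alkyne.

Two bonds have to be made, N3-C8 and N5-C9, and no bond between the reacting atoms breaks outright. The azide `CC[N:3]=[N+:1]=[N-:5]` is a chain of three nitrogens, N3, N1 and N5, drawn with the double bonds N3-N1 and N1-N5. N3 carries the ethyl group and no formal charge, N1 a formal positive charge, and the terminal N5 a formal negative charge. The alkyne `COC(=O)[C:9]#[C:8]C(F)(F)F` has the triple bond C8-C9 and no hydrogen on either of these carbons. C8 bears the trifluoromethyl group, and C9 bears the methyl ester group through its carbonyl carbon. The product `CC[n:3]1[n:1][n:5][c:9](C(=O)OC)[c:8]1C(F)(F)F` is a triazole, a ring of five atoms in the sequence N3, N1, N5, C9, C8, closed at N3-C8 and N5-C9. N3-N1, N1-N5 and C8-C9 stand in that ring as ring bonds, and the product carries no formal charge. The ethyl group on N3 and the trifluoromethyl group on C8 sit on neighbouring ring atoms, and the ester on C9 sits next to N5, which like N1 carries no substituent. At the saddle point the reacting atoms form a ring of five atoms.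

Every structure stays as optimised in the gas phase; a solvent model changes the energy alone; barriers are told in electronic energy, at B3LYP-D3(BJ)/def2-SVP; the zero of every barrier is the separated molecules. For this step the calculation gives a barrier of 5.6 kcal/mol in the gas phase and of 6.5 kcal/mol in a conductor-like polarizable continuum model of acetonitrile; the shift with the change of medium is +0.9 kcal/mol. Among the steps counted for the class, 486 in all, the barrier shifts by a median of +2.0 kcal/mol, in eight of ten steps by +1.0 kcal/mol to +3.1 kcal/mol; this step is one of the counted; it lies below that span. Where a further step of this class comes in, the estimate of the barrier in the conductor-like model of acetonitrile is the value in the gas phase plus 2.0 kcal/mol; that estimate has a margin of 1.1 kcal/mol, the farthest that the span runs from its median; the margin is on the shift alone, not on how true the continuum model is; at 1.1 kcal/mol the margin is over half of the median's 2.0 kcal/mol: the rule says which way the barrier shifts rather than how far. Worked through for this step, 5.6 kcal/mol plus 2.0 kcal/mol equals 7.6 kcal/mol; the barrier computed in the conductor-like model of acetonitrile is 6.5 kcal/mol, so that 1.1 kcal/mol lies between the two, inside the margin; with nothing added the gap would be 0.9 kcal/mol: on this step the rule does worse than leaving the barrier as it is; a step past the span's end nearer the median may still be inside the margin, which goes by the longer side.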